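How do I read this step from its structures, and what becomes of its barrier between two kinds of calculation?

Start with the groups on the reacting atoms in the reaction as drawn, `C/[N:5]=[N+:4](\C)[N-:2]C(=O)C(F)(F)F.COC[C:9]#[CH:6]>>COC[C:9]1=[CH:6][N:2](C(=O)C(F)(F)F)[N:4](C)[N:5]1C`. As drawn, from left to right, this step is a 1,3-dipolar cycloaddition of an azimine to an alkyne.

The azimine, `C/[N:5]=[N+:4](\C)[N-:2]C(=O)C(F)(F)F`, is an open chain of three nitrogen atoms: N5, N4 and N2. N5 carries a methyl group and is joined to N4 by a double bond. N4, the middle atom, carries a second methyl group and the formal positive charge. N2 carries the formal negative charge and an acyl group, whose carbonyl carbon bears a trifluoromethyl group. The two ends of the chain therefore differ as drawn: a methyl group on N5, the acyl group on N2.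

The alkyne, `COC[C:9]#[CH:6]`, has its triple bond between C6 and C9. C6 is the terminal carbon and bears a hydrogen atom. C9 bears a methoxymethyl group, so the two ends of this molecule differ as well.

Now the bonds. N5-C9 forms, joining the methyl-bearing end of the chain to the substituted alkyne carbon. N2-C6 forms, joining the acyl-bearing end to the carbon with the hydrogen atom. N5-N4 drops to a single bond, and C9-C6 passes from a triple bond to a double bond. At the saddle point, the reacting atoms form a ring of five atoms.

The product, `COC[C:9]1=[CH:6][N:2](C(=O)C(F)(F)F)[N:4](C)[N:5]1C`, is a five-membered ring with no formal charges, in which C9 bears N5 and the methoxymethyl group, and C6 bears N2 and its hydrogen atom.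

The geometries come from B3LYP-D3(BJ)/def2-SVP; the barriers, electronic energies in the gas phase, count from the separated molecules. From B3LYP/def2-SVP to B3LYP-D3(BJ)/def2-SVP this step's barrier goes from 13.9 kcal/mol to 4.3 kcal/mol: by -9.6 kcal/mol. The class's own record, 255 steps computed alike: a median move of -8.8 kcal/mol, eight of ten from -10.2 kcal/mol to -7.4 kcal/mol: this step lies inside that span. For a next step of this class computed alike: add the class's median to the barrier at B3LYP/def2-SVP and allow for 1.4 kcal/mol: so near the sum came to the barrier at B3LYP-D3(BJ)/def2-SVP in eight of ten or more of these steps. Held against this step: the sum, 5.1 kcal/mol, lies 0.8 kcal/mol from the barrier at B3LYP-D3(BJ)/def2-SVP, 4.3 kcal/mol: inside the allowance.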